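`Clc1cccc(C[C:8]#[CH:6])c1.C[B:9](C)[Cl:2]`

Look at what each reacting atom carries. The alkyne end C6 has one hydrogen as its only group. Its neighbour C8 has a methylene group, and that methylene links it to a benzene ring with a chlorine in the meta position. The boron atom B9 has two methyl groups and Cl2. The chlorine on the ring stays where it is; the chlorine that moves is Cl2. Written out, the step runs: `Clc1cccc(C[C:8]#[CH:6])c1.C[B:9](C)[Cl:2]>>C[B:9](C)/[C:8](Cc1cccc(Cl)c1)=[CH:6]\[Cl:2]`.

The step drawn here, read from left to right, is a haloboration of an alkyne, boron and the halogen adding to one side over four centres.

Comparing the two sides, C8-B9 and C6-Cl2 are new bonds, and B9-Cl2 is lost. C8-C6 is drawn as a triple bond on the left and as a double bond on the right. B9 keeps both methyl groups, C6 keeps its hydrogen, and the methylene stays on C8. So the boron ends up on the carbon with the methylene, and Cl2 on the carbon with the hydrogen. Four atoms take part: C6, C8, B9 and Cl2. B9 sits in two of the changing bonds, and so does Cl2.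

What the drawing leaves open is how this happens along the path. The setting, unless another is named: electronic energy, B3LYP-D3(BJ)/def2-SVP, the gas phase, with a barrier measured from the complex of the two partners. Throughout, bond orders are Wiberg bond orders in the IAO basis. The path has a single stage.

Take the three labelled bonds and watch B9 against C8, and Cl2 between B9 and C6. The point at 25% of the stretch of the path in which the bonds change has an electronic energy at B3LYP-D3(BJ)/def2-SVP in the gas phase of 16.5 kcal/mol above the complex of the two partners, with 2.04 Å for C8-B9 (bond order 0.28), 2.65 Å for C6-Cl2 (0.03), 1.88 Å for B9-Cl2 (0.92).

Where does the transition state lie? 42% of the stretch of the path in which the bonds change lies before the transition state. How high is it? The climb to it comes out as a barrier of 21.1 kcal/mol at B3LYP-D3(BJ)/def2-SVP in the gas phase, in electronic energy, above the complex of the two partners. Next to it stands a barrier of 22.9 kcal/mol at ωB97M-V/def2-TZVP//B3LYP-D3(BJ)/def2-SVP in the gas phase, in electronic energy, above the complex of the two partners.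

How far have the three bonds come there? Early or late is judged here by the bond orders: on average the three forming and breaking bonds have come 43% of their way at the transition state (early under 40%, late over 60%), which makes it central; the place on the way, in per cent of the stretch, is a second measure. And how does C8-B9 stand beside the other two? At the transition state, C6-Cl2 is less advanced than C8-B9, and at the transition state, C8-B9 is further along than B9-Cl2.

Do the bonds change together or one after the other? Along the path C6-Cl2 and B9-Cl2 change together. Bond by bond, C8-B9 has made half of its change by 36% of the stretch of the path in which the bonds change, C6-Cl2 has made half of its change by 50% of that stretch, and B9-Cl2 has made half of its change by 51% of that stretch.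

Back to Cl2, between C6 and B9. The point at 50% of the stretch of the path in which the bonds change has an electronic energy at B3LYP-D3(BJ)/def2-SVP in the gas phase of 19.4 kcal/mol above the complex of the two partners, with 1.65 Å for C8-B9 (bond order 0.73), 2.25 Å for C6-Cl2 (0.50), 2.09 Å for B9-Cl2 (0.61). From the point at 50% of that stretch the energy has 27.7 kcal/mol yet to fall to the minimum at the product end of the path. For the step as drawn, the calculation gives a reaction energy of -8.3 kcal/mol at B3LYP-D3(BJ)/def2-SVP in the gas phase, in electronic energy, between the minima at the two ends of the path.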